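The question is how high the barrier is for `O=[C:8]=[CH:2]Cl` and `O=[C:6]=[CH:4]F` to give `O=[C:6]1[C@H:4](F)[C:8](=O)[C@H:2]1Cl`, and how that number moves with the kind of energy, the level and the medium. The chlorinated ketene carries its chlorine and one hydrogen on C2, and C2 is double-bonded to C8, which bears the oxygen. The fluorinated ketene carries its fluorine and one hydrogen on C4, and C4 is double-bonded to C6, which bears the oxygen. C2-C6 and C8-C4 are the new bonds. Each of C2-C8 and C4-C6 drops to a single bond. The drawn product holds a four-membered ring of carbons with two ketone groups across it.

The step drawn here, read from left to right, is a [2+2] cycloaddition of two ketenes to a cyclobutane-1,3-dione.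

The forecaster reasoned that trading two cumulated double bonds for two single bonds and two ketone carbonyls would make the step clearly downhill. It expected fluorine on a saturated carbon to be stabilizing and chlorine to be roughly neutral. The forecaster reasoned that the halogens would make the terminal carbons less nucleophilic and the central carbons more electrophilic, and that the two effects would partly cancel. It expected a barrier close to that of an unsubstituted ketene pair.

For what comes next, barriers are counted from the separated molecules; unless something else is named they are given in electronic energy, in the gas phase, at ωB97M-V/def2-TZVP//B3LYP-D3(BJ)/def2-SVP. The calculation gives a barrier of 10.5 kcal/mol in electronic energy above the separated molecules at ωB97M-V/def2-TZVP//B3LYP-D3(BJ)/def2-SVP in the gas phase. On the height of this climb, the blind forecast of 26.0 kcal/mol for the barrier in electronic energy above the separated molecules at ωB97M-V/def2-TZVP//B3LYP-D3(BJ)/def2-SVP in the gas phase was 15.5 kcal/mol too high. For the step as a whole, the computed result is a reaction energy of -37.7 kcal/mol in electronic energy between the separate, relaxed molecules of the two sides at ωB97M-V/def2-TZVP//B3LYP-D3(BJ)/def2-SVP in the gas phase. The blind forecast of -27.0 kcal/mol for the reaction energy in electronic energy between the separate, relaxed molecules of the two sides at ωB97M-V/def2-TZVP//B3LYP-D3(BJ)/def2-SVP in the gas phase was 10.7 kcal/mol too high.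

Now the same saddle point in other kinds of energy, starting from the bare electronic energy. With the vibrational ground state included, the next entry is a barrier of 11.7 kcal/mol in electronic energy with zero-point energy above the separated molecules at ωB97M-V/def2-TZVP//B3LYP-D3(BJ)/def2-SVP in the gas phase. Enthalpy brings a barrier of 11.0 kcal/mol in enthalpy above the separated molecules at ωB97M-V/def2-TZVP//B3LYP-D3(BJ)/def2-SVP in the gas phase. Free energy stands at a barrier of 24.0 kcal/mol in free energy (harmonic, 1 atm) above the separated molecules at ωB97M-V/def2-TZVP//B3LYP-D3(BJ)/def2-SVP in the gas phase. A new treatment of the low modes brings a barrier of 24.3 kcal/mol in free energy (low modes after Grimme, 1 atm) above the separated molecules at ωB97M-V/def2-TZVP//B3LYP-D3(BJ)/def2-SVP in the gas phase.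

The standard state of a free energy says at which concentration or pressure every species is taken to stand, for dissolved species a molar concentration rather than a gas pressure. On that footing, the harmonic treatment gives a barrier of 22.1 kcal/mol in free energy (harmonic, 1 M) above the separated molecules at ωB97M-V/def2-TZVP//B3LYP-D3(BJ)/def2-SVP in the gas phase. The Grimme treatment gives a barrier of 22.4 kcal/mol in free energy (low modes after Grimme, 1 M) above the separated molecules at ωB97M-V/def2-TZVP//B3LYP-D3(BJ)/def2-SVP in the gas phase.

The level of theory is the next variable. In the calculation, the barrier in electronic energy above the separated molecules in the gas phase, always with the saddle point and the minima on both sides as optimised at B3LYP-D3(BJ)/def2-SVP, comes to 4.3 kcal/mol at B3LYP-D3(BJ)/def2-SVP, 7.8 kcal/mol at B3LYP/6-31G(d), 8.6 kcal/mol at M06-2X/6-311+G(d,p), 11.2 kcal/mol at ωB97X-D/def2-TZVP and 10.5 kcal/mol at ωB97M-V/def2-TZVP. Taking the levels one at a time, set against B3LYP-D3(BJ)/def2-SVP, B3LYP/6-31G(d)//B3LYP-D3(BJ)/def2-SVP raises the barrier, counted from the separated molecules, by 3.5 kcal/mol, both in electronic energy in the gas phase. Next, set against B3LYP-D3(BJ)/def2-SVP, M06-2X/6-311+G(d,p)//B3LYP-D3(BJ)/def2-SVP raises the barrier, counted from the separated molecules, by 4.3 kcal/mol, both in electronic energy in the gas phase. Of the three, the remaining case is this: set against B3LYP-D3(BJ)/def2-SVP, ωB97X-D/def2-TZVP//B3LYP-D3(BJ)/def2-SVP raises the barrier, counted from the separated molecules, by 6.8 kcal/mol, both in electronic energy in the gas phase.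

Continuum solvent models come last. Two models of one solvent come up here: going from the gas phase to a conductor-like polarizable continuum model of acetonitrile at B3LYP-D3(BJ)/def2-SVP, in electronic energy, lowers the barrier, counted from the separated molecules, by 4.1 kcal/mol, and going from the gas phase to the SMD (solvation model based on density) continuum model of acetonitrile at B3LYP-D3(BJ)/def2-SVP, in electronic energy, lowers the barrier, counted from the separated molecules, by 4.3 kcal/mol. The other solvent gets the same two treatments: going from the gas phase to a conductor-like polarizable continuum model of toluene at B3LYP-D3(BJ)/def2-SVP, in electronic energy, lowers the barrier, counted from the separated molecules, by 2.1 kcal/mol, and going from the gas phase to the SMD (solvation model based on density) continuum model of toluene at B3LYP-D3(BJ)/def2-SVP, in electronic energy, lowers the barrier, counted from the separated molecules, by 2.1 kcal/mol.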